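The new bonds in `COC(=O)[N:6]=[N+:9]=[N-:2].COC(=O)[CH:3]=[CH2:1]>>COC(=O)[N:6]1[N:9]=[N:2][CH2:1][C@H:3]1C(=O)OC` are N6-C3 and N2-C1. Nothing has to be broken outright as drawn. C3-C1 drops to a single bond, and N6-N9 drops to a single bond. As drawn, from left to right, this step is a 1,3-dipolar cycloaddition of an azide to an alkene.

Take the partners one at a time. The azide `COC(=O)[N:6]=[N+:9]=[N-:2]` has three nitrogens in a chain: N6 carries the methoxycarbonyl group, N9 in the middle has the formal plus charge, and N2 at the open end has the formal minus charge. The alkene `[CH2:1]=[CH:3]C(=O)OC` offers two carbons: C3 carries the ester group and C1 is a methylene end. N6 is joined to C3 and N2 to C1, so a ring closes through N9. The product `COC(=O)[C@@H:3]1[CH2:1][N:2]=[N:9][N:6]1C(=O)OC` has a five-membered ring holding three nitrogens in a row and two carbons. C3 keeps its ester group, N6 keeps its carbonyl group, and N9 and N2 share the one double bond left in the ring. Both formal charges of the azide are gone in the drawn product. Neither methoxy group takes part in any drawn bond change. C3 is a stereocentre in the product as drawn.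

Three things matter to anyone planning this step: how high the climb is, where the top of it lies, and what the step gives back. For the energies, unless something else is named, barriers are counted from the complex of the two partners and given in electronic energy, in the gas phase, at B3LYP-D3(BJ)/def2-SVP. For the bonds, bond orders are Wiberg bond orders in the IAO basis.

The pairs to watch are N6 with C3 and N2 with C1. In the calculation, the point at 23% of the stretch of the path in which the bonds change has an electronic energy at B3LYP-D3(BJ)/def2-SVP in the gas phase of 17.3 kcal/mol above the complex of the two partners, with 2.37 Å for N6-C3 (bond order 0.12), 2.33 Å for N2-C1 (0.16).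

How high is the climb? The calculation finds a barrier that comes to 21.5 kcal/mol in electronic energy above the complex of the two partners at B3LYP-D3(BJ)/def2-SVP in the gas phase. Beside it stands a barrier that comes to 25.2 kcal/mol in electronic energy above the complex of the two partners at ωB97M-V/def2-TZVP//B3LYP-D3(BJ)/def2-SVP in the gas phase.

Where does the transition state lie? 46% of the stretch of the path in which the bonds change lies before the transition state. And how far have the two new bonds come there? The two forming bonds have made 37% of their change in bond order at the transition state, on average: by that measure (under 40% early, over 60% late) it is early; where it lies on the way, in per cent of the stretch, is another measure. The path runs in one stage.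

Now read N6-C3 and N2-C1 again. The point at 100% of the stretch of the path in which the bonds change has an electronic energy at B3LYP-D3(BJ)/def2-SVP in the gas phase of 8.2 kcal/mol below the complex of the two partners, with 1.60 Å for N6-C3 (bond order 0.88), 1.50 Å for N2-C1 (0.97). From the point at 100% of that stretch the energy has 10.1 kcal/mol yet to fall to the minimum at the product end of the path. The step as a whole carries a reaction energy that comes to -18.3 kcal/mol in electronic energy between the minima at the two ends of the path at B3LYP-D3(BJ)/def2-SVP in the gas phase.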